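I read the drawing before I read any number. In `C/[N:8]=[N+:9](\C)[N-:7]C(C)=O` three nitrogens stand in a row. N7 sits at one end, carries an acetyl group and bears the formal negative charge. N9 is the middle nitrogen, with a methyl group and the formal positive charge. N8 sits at the other end, also with a methyl group, and is drawn double to N9. The other partner, `[CH:6]#[C:4]CC(=O)OC`, is a terminal alkyne. C6 carries just its hydrogen, and C4 carries a methylene group that leads to a methyl ester.

The whole change as drawn is `CC(=O)[N-:7]/[N+:9](C)=[N:8]/C.COC(=O)C[C:4]#[CH:6]>>COC(=O)C[C:4]1=[CH:6][N:7](C(C)=O)[N:9](C)[N:8]1C`. As drawn, from left to right, this step is a 1,3-dipolar cycloaddition of an azimine to an alkyne.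

Two bonds form, N8-C4 and N7-C6, so the nitrogen with the acetyl group ends up on the carbon with the hydrogen, and the end nitrogen with the methyl group ends up on the carbon with the side chain. N8-N9 drops to a single bond. C4-C6 is drawn triple on the left side and double on the right. The product as drawn holds a five-membered ring of three nitrogens and two carbons. The acetyl group stays on N7, the methyl groups stay on N8 and N9, and the methylene group with its ester stays on C4. The hydrogen stays on C6. The drawing leaves open what the climb costs and where its top lies, so those go to the calculation as questions.

What follows is electronic energy at B3LYP-D3(BJ)/def2-SVP in the gas phase wherever nothing else is named, with each barrier counted from the complex of the two partners. The bond orders are of Wiberg's kind, in the IAO basis and the charges are IAO charges.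

How far apart do N8 and C4, and N7 and C6, stand on the way up? 25% into the stretch of the path in which the bonds change, the electronic energy at B3LYP-D3(BJ)/def2-SVP in the gas phase stands at 15.6 kcal/mol above the complex of the two partners; N8-C4 is 2.44 Å long (bond order 0.15), N7-C6 is 2.23 Å long (0.19).

Where does the transition state lie? The transition state comes at 42% of the stretch of the path in which the bonds change. Judged by how far the bond changes have come at the transition state, 30% on average (under 40% early, over 60% late), the transition state is early; the per cent of the stretch says where it lies on the way, which is another measure.

How high is the climb to that point? The calculation finds a 17.9 kcal/mol barrier in electronic energy above the complex of the two partners at B3LYP-D3(BJ)/def2-SVP in the gas phase. Another treatment of the same geometry gives a 22.6 kcal/mol barrier in electronic energy above the complex of the two partners at ωB97M-V/def2-TZVP//B3LYP-D3(BJ)/def2-SVP in the gas phase.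

And how do N8-C4 and N7-C6 stand on the far side of the transition state? 75% into the stretch of the path in which the bonds change, the electronic energy at B3LYP-D3(BJ)/def2-SVP in the gas phase stands at 2.7 kcal/mol below the complex of the two partners; N8-C4 is 1.86 Å long (bond order 0.75), N7-C6 is 1.66 Å long (0.85). The point at 75% of that stretch is not the path's end: its energy stands 45.1 kcal/mol above the minimum at the product end of the path. For the step as a whole, the calculation arrives at a -47.8 kcal/mol reaction energy in electronic energy between the minima at the two ends of the path at B3LYP-D3(BJ)/def2-SVP in the gas phase.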